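`O=[C:6]=[CH:8]/[CH:4]=[CH:5]\[CH:9]=[CH2:1]`

Six bonds are in play today: C6-C1, C8-C4, C5-C9, C6-C8, C4-C5 and C9-C1, and you find all of them in this reaction: `O=[C:6]=[CH:8]/[CH:4]=[CH:5]\[CH:9]=[CH2:1]>>O=[C:6]1[CH2:1][CH:9]=[CH:5][CH:4]=[CH:8]1`. The step drawn here, read from left to right, is a six-electron ring closure of a dienylketene to a cyclohexa-2,4-dienone.

Take the left side. What do you have there? An open chain of six carbons, and you can walk along it from the oxygen. C6 is the ketene carbon, double-bonded to the oxygen and to C8. C8 is singly bonded to C4, C4 and C5 share a double bond, C5 is singly bonded to C9, and C9 and C1 share the terminal double bond. The slashes in the drawing put C8 and C9 on the same side of C4-C5. And the right side? A ring of six carbons, C6, C1, C9, C5, C4 and C8, with the oxygen outside it as the carbonyl oxygen on C6.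

Which bond forms? C6-C1 forms, the one new bond of the step. It joins the two ends of the chain, so a ring closes. Which bonds break? Go through both drawings and you find none lost outright: every other pair of atoms stays bonded, and the remaining work is a shift of double bonds. C8-C4 rises to a double bond. C5-C9 rises to a double bond. C6-C8 drops to a single bond, C4-C5 drops to a single bond, and C9-C1 drops to a single bond. Count the carbon-carbon double bonds: three on the left, two on the right. The carbon-oxygen double bond at C6 stands on both sides.

What does this step carry at its reacting atoms? Nothing beyond hydrogen and that one oxygen. C1 is a methylene end with two hydrogens, and in the ring it stands as a methylene between C6 and C9. C9, C5, C4 and C8 bear one hydrogen each, on both sides of the arrow. C6 bears no hydrogen at all. You are looking at the bare skeleton, with no further substituent on any of the six carbons.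

A bond's progress is the share made of its change in Wiberg bond order from end to end of the path; the energies, electronic, in the gas phase, at B3LYP-D3(BJ)/def2-SVP, count from the minimum at the reactant end of the path. The barrier comes to 6.6 kcal/mol, the reaction energy to -29.5 kcal/mol. The saddle point in numbers: C6-C1 2.23 Å (bond order 0.28). The forming bond has come 27% of its way at the saddle point; the 94 steps of its class computed alike show a median of 28%, eight of ten between 25% and 29%: this step lies inside that span. Cut in two at their median reaction energy, -28.2 kcal/mol, these steps stand so: the more downhill half has its saddle points at a median of 27%, the other half at 28%: within a point of each other: in this class the two halves do not part; this step is of the more downhill half. Three classes, computed alike and ordered by their median reaction energies, each with that median and, behind it, the median of how far the bonds have come at its saddle points: a 1,3-dipolar cycloaddition of a nitrile imine to an alkene, 273 steps: -56.0 kcal/mol, 23%; this step's class, 94 steps: -28.2 kcal/mol, 28%; a [1,5]-sigmatropic hydrogen shift, 508 steps: -3.4 kcal/mol, 49%. On a next step of this step's class allow for 3 points to either side of the class's median: eight of ten or more of its steps lie within that.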